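Start with what is drawn, and keep your eye on the atoms that gain bonds. The methoxymethyl member runs as `CS(=O)(=O)[N:2]=[N+:9]=[N-:1].COCC[C:5]#[CH:4]>>COCC[c:5]1[n:1][n:9][n:2](S(C)(=O)=O)[cH:4]1`. The trifluoromethoxy member takes the same azide, `CS(=O)(=O)[N:2]=[N+:9]=[N-:1]`, and swaps in the alkyne `[CH:4]#[C:5]COC(F)(F)F`. The sulfonyl group sits on N2 in both members, and C4 carries its hydrogen in both. N2-C4 and N1-C5 form in both. What sits on C5? A methylene carbon, in both members. So where is the change? One atom beyond that methylene. In the methoxymethyl member, that methylene carries a second methylene and then the methoxy oxygen. In the trifluoromethoxy member, it carries the oxygen directly, and the oxygen carries the trifluoromethyl group.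

What would you guess from this alone? The forecaster reasoned that the sulfonyl group would drain the azide, and that the occupied pi orbital of the alkyne would donate into it. It expected the trifluoromethoxy oxygen to pull on C5 through one saturated carbon, and that pull should weaken the donation. The forecaster expected a much weaker pull from the methoxy oxygen through two carbons. The forecaster concluded that the methoxymethyl member would have the lower barrier, and it guessed a figure for the gap.

Here the level is ωB97M-V/def2-TZVP//B3LYP-D3(BJ)/def2-SVP in the gas phase, energies are told in electronic energy and a barrier is measured from the separated molecules, save where something else is named. The blind forecast that the methoxymethyl member would have the lower barrier does not hold: the barrier in electronic energy above the separated molecules at ωB97M-V/def2-TZVP//B3LYP-D3(BJ)/def2-SVP in the gas phase for the trifluoromethoxy member, 19.5 kcal/mol, is lower than that for the methoxymethyl member, 21.1 kcal/mol. Set the two members side by side and the barrier in electronic energy above the separated molecules at ωB97M-V/def2-TZVP//B3LYP-D3(BJ)/def2-SVP in the gas phase of the trifluoromethoxy member lies 1.6 kcal/mol below that of the methoxymethyl member. On the size of the difference, the blind forecast of 1.5 kcal/mol for the gap by which the methoxymethyl member would lie below the other, both barriers taken in electronic energy above the separated molecules at ωB97M-V/def2-TZVP//B3LYP-D3(BJ)/def2-SVP in the gas phase, came out 3.1 kcal/mol too large.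

Now open up each transition state. The changed chain hangs on C5. The bond to ask about is N1-C5, and then N2-C4. How long are they? N1-C5 at the transition state of the methoxymethyl member, 2.22 Å, is longer than N2-C4, 2.14 Å, and N1-C5 at the transition state of the trifluoromethoxy member, 2.23 Å, is longer than N2-C4, 2.12 Å. How far has each bond come? The bond orders are of Wiberg's kind, in the IAO basis, at B3LYP-D3(BJ)/def2-SVP. At the transition state of the methoxymethyl member, N2-C4 and N1-C5 are about equally far along, and at the transition state of the trifluoromethoxy member, N2-C4 and N1-C5 are about equally far along. And where on the path do you stand? The transition state is early in both members. Compare the two members item by item, and the two members are about the same in the N2-C4 distance, the N1-C5 distance, the mean share of their change in bond order that the two forming bonds have made and the synchronicity, all at the transition state.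

Where does the step end? Look at the two reaction energies: the reaction energy in electronic energy between the separate, relaxed molecules of the two sides at ωB97M-V/def2-TZVP//B3LYP-D3(BJ)/def2-SVP in the gas phase for the methoxymethyl member, -66.3 kcal/mol, is higher than that for the trifluoromethoxy member, -68.1 kcal/mol. Finally, the barrier in electronic energy above the separated molecules at B3LYP-D3(BJ)/def2-SVP in the gas phase for the methoxymethyl member, 13.8 kcal/mol, and that for the trifluoromethoxy member, 13.0 kcal/mol, are about the same.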